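B: In `COC(OC)/[CH:5]=[CH:1]/[CH2:6][SiH:9](C)C>>COC(OC)[C@H:5]([CH:1]=[CH2:6])[SiH:9](C)C`, where does the silicon stand at the saddle point: nearer the carbon it leaves or the carbon it reaches?

A: As drawn, from left to right, this step is a 1,3-silyl shift of an allylsilane.

A: Start with the reactant. Si9 carries a hydrogen and two methyl groups and is bonded to the methylene carbon C6. C6 is joined to C1, and C1 is double-bonded to C5, which bears the dimethoxymethyl group. In the product, Si9 is bonded to C5, and C1 and C6 make up a vinyl group on C5.

B: Which bonds have to change?

A: Si9-C5 forms and Si9-C6 breaks. C1-C5 drops to a single bond and C6-C1 rises to a double bond.

B: And what does the drawing leave untouched?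

A: The silicon keeps its hydrogen and both methyl groups, and the dimethoxymethyl group keeps both methoxy groups. C5 carries four different substituents in the product.

B: What do the two bonds at silicon measure at the saddle point?

A: The optimised structure has 2.36 Å for Si9-C5 and 2.37 Å for Si9-C6 at the transition state.

B: How does that compare with the ends of the path?

A: Those ends have Si9-C6 measuring 1.91 Å at the reactant end of the path and Si9-C5 measuring 1.92 Å at the product end of the path.

B: How far has each bond come in terms of bonding?

A: Here by bond order is meant the Wiberg bond order in the IAO basis, by charge the IAO charge, at B3LYP-D3(BJ)/def2-SVP. The saddle point has an Si9-C5 bond order of 0.25 at the transition state and an Si9-C6 bond order of 0.24. Si9-C5 has made 28% of its change in bond order, and Si9-C6 has made 75% of its change in bond order. Si9-C6 is further along than Si9-C5 at the transition state.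

B: What about the three-carbon chain beneath the silicon?

A: The chain shows a C6-C1 bond order of 1.31 at the transition state beside a C1-C5 bond order of 1.28.

B: Where does all that place the transition state between reactant and product?

A: The two forming and breaking bonds have made 52% of their change in bond order on average, and the transition state is central.

B: What happens to the charges on silicon and on the carbon it is reaching?

A: For Si9 the calculation has a charge of 0.96 e on Si9 at the reactant end of the path and a charge of 1.06 e on Si9 at the transition state. C5 has a charge of -0.19 e on C5 at the reactant end of the path and a charge of -0.31 e on C5 at the transition state.

B: Does anything stand between reactant and product along the way?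

A: The path runs in one stage.

B: How high is the saddle point, and where does the step end?

A: Here unless something else is named, an energy here is an electronic energy at ωB97X-D/def2-TZVP on geometries from B3LYP-D3(BJ)/def2-SVP in the gas phase, and a barrier is counted from the reactant at its lowest located minimum. The calculation gives a 48.7 kcal/mol barrier in electronic energy above the reactant at its lowest located minimum at ωB97X-D/def2-TZVP//B3LYP-D3(BJ)/def2-SVP in the gas phase. For the end of the step it has a reaction energy in electronic energy between the separate, relaxed molecules of the two sides at ωB97X-D/def2-TZVP//B3LYP-D3(BJ)/def2-SVP in the gas phase that comes to 0.4 kcal/mol.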